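The forecaster saw the structures and the bonds that change, and it saw no number of the calculation. It had neither an energy nor a length nor a charge to work from. The step as drawn is `FC(F)(F)c1cccc([CH2:1][C:4](=[O:8])[N-:9][Br:7])c1>>FC(F)(F)c1cccc([CH2:1][N:9]=[C:4]=[O:8])c1.[Br-:7]`. The step drawn here, read from left to right, is a Hofmann rearrangement of an N-haloamide anion to an isocyanate and a halide ion.

Read from the left, the reactant is an anion with its formal negative charge on N9, and N9 also carries Br7. N9 is bonded to the carbonyl carbon C4, which bears O8 and the methylene carbon C1. C1 is attached to a benzene ring, and the trifluoromethyl group stands meta to that methylene on the ring. On the right, N9 is bonded to C1, C4 stands between N9 and O8, and bromide is a separate ion. Two bonds break, C1-C4 and N9-Br7, and one forms, C1-N9. C4-N9 rises to a double bond.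

The forecaster pictured C1 moving from C4 to N9 with its bonding pair, with the nitrogen lone pair pushing out bromide. A benzylic carbon should migrate comfortably, since the ring would delocalize the partial positive character on C1 as it bridged the two atoms. The trifluoromethyl group was expected to weaken that help somewhat. It could act only inductively from the meta position, so the forecaster reasoned that its effect on the barrier should be small. Bromide, a large and soft leaving group, should depart easily. From these points the forecaster inferred a barrier that the anion could pass readily. The forecaster pictured C1-N9 as a long bridging contact at the transition state. N9-Br7 should be clearly stretched beyond its normal length. The forecaster judged bond formation and bond breaking to be partial to a similar degree, and it concluded that the transition state should be central.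

How high is the climb? Barriers are counted from the reactant at its lowest located minimum; unless something else is named they are given in enthalpy, in a conductor-like polarizable continuum model of water, at M06-2X/def2-TZVP//B3LYP-D3(BJ)/ma-def2-SVP (with p functions on hydrogen); the geometries were optimised in that medium too. On the geometries optimised at B3LYP-D3(BJ)/ma-def2-SVP (with p functions on hydrogen), the saddle point's and those of the minima on both sides, the barrier in enthalpy above the reactant at its lowest located minimum in a conductor-like polarizable continuum model of water comes to 14.0 kcal/mol at B3LYP-D3(BJ)/ma-def2-SVP (with p functions on hydrogen), 12.4 kcal/mol at B3LYP-D3(BJ)/def2-TZVP, 16.1 kcal/mol at PBE0-D3(BJ)/def2-TZVP, 18.2 kcal/mol at ωB97M-V/def2-TZVP and 17.5 kcal/mol at M06-2X/def2-TZVP. The blind forecast of 19.0 kcal/mol for the barrier in enthalpy above the reactant at its lowest located minimum at M06-2X/def2-TZVP//B3LYP-D3(BJ)/ma-def2-SVP (with p functions on hydrogen) in a conductor-like polarizable continuum model of water lies 1.5 kcal/mol over the calculated value and counts as a hit. Across the whole step, the calculation has a reaction energy in enthalpy between the separate, relaxed molecules of the two sides at M06-2X/def2-TZVP//B3LYP-D3(BJ)/ma-def2-SVP (with p functions on hydrogen) in a conductor-like polarizable continuum model of water that comes to -36.2 kcal/mol.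

The geometry comes next. The path runs in one stage. For the forming bond, the path ends with C1-N9 at 1.45 Å at the product end of the path, and the transition state shows C1-N9 at 2.12 Å at the transition state. The forecast of 2.08 Å for C1-N9 is 0.04 Å shorter than the calculated value and counts as a hit. The bond to the leaving bromine opens with N9-Br7 at 1.96 Å at the reactant end of the path, and the transition state shows N9-Br7 at 2.57 Å at the transition state. The forecast of 2.40 Å for N9-Br7 is 0.17 Å shorter than the calculated value. The third bond in the drawing, the one that C1 leaves, opens with C1-C4 at 1.55 Å at the reactant end of the path, and the transition state shows C1-C4 at 1.79 Å at the transition state.

The electronic description of the same structure needs its own measures. The bond orders are of Wiberg's kind, in the IAO basis and the charges are IAO charges, at B3LYP-D3(BJ)/ma-def2-SVP (with p functions on hydrogen). On the leaving atom, the calculation runs from Br7 with a charge of -0.11 e at the reactant end of the path to Br7 with a charge of -0.70 e at the transition state. On the atom that receives the migrating carbon, it runs from N9 with a charge of -0.58 e at the reactant end of the path to N9 with a charge of -0.37 e at the transition state. The forming bond stands with C1-N9 with a bond order of 0.25. The bond order of N9-Br7 at the transition state, 0.31, is smaller than that of C1-C4, 0.52. The bonds from the carbonyl carbon appear as C4-N9 with a bond order of 1.77 at the transition state and O8-C4 with a bond order of 1.62.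

Progress along each of the three drawn bonds can now be stated. C1-N9 has covered 25% of the way to its product bond order. C1-C4 has covered 43% of the way to its product bond order, and N9-Br7 has covered 66% of the way to its product bond order. Bond breaking is thus further along than bond formation, whereas the forecaster had expected the two to be similarly advanced. In sequence, along the path N9-Br7 changes before C1-N9. The three forming and breaking bonds have made 45% of their change in bond order on average at the transition state. The blind forecast that the transition state would be central holds: the saddle point is central.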